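Which bonds have to be made and broken in `COC(=O)c1cccc(-[n:1]2[n:6][c:2](C)[o:9][c:8]2=O)c1>>COC(=O)c1cccc([N-:1][N+:6]#[C:2]C)c1.O=[C:8]=[O:9]`? The step drawn here, read from left to right, is a loss of carbon dioxide from a 1,3,4-oxadiazol-2(3H)-one to a nitrile imine. Two bonds break, C2-O9 and N1-C8, and both of them belong to the ring. No new bond joins two atoms that were unconnected in the reactant. The remaining changes are changes of order between atoms that are already neighbours: C8-O9 rises to a double bond, and C2-N6, drawn double in the ring, becomes a triple bond.

What does the ring look like before any of this happens? In `COC(=O)c1cccc(-[n:1]2[n:6][c:2](C)[o:9][c:8]2=O)c1` it has five members, and walking around it gives N1, N6, C2, O9 and C8 and then back to N1. Three of these five atoms are heteroatoms. The two breaking bonds share no atom. One lies on each side of the C8-O9 unit, so the ring comes apart into a two-atom piece, C8 and O9, and a three-atom piece, N1, N6 and C2.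

What do the reacting atoms bear beyond the ring? N1 carries a benzene ring, and that benzene ring has a methyl ester group at the position with one ring carbon between it and the carbon that bears N1. C2 carries a methyl group. C8 carries a carbonyl oxygen outside the ring. N6 and O9 carry no substituent at all.

What is new on the product side? C8 now stands in `O=[C:8]=[O:9]`, doubly bonded to O9 and to its carbonyl oxygen. The other product, `C[C:2]#[N+:6][N-:1]c1cccc(C(=O)OC)c1`, is an open chain with its triple bond at C2-N6, a formal positive charge on N6 and a formal negative charge on N1.

On geometries from B3LYP-D3(BJ)/def2-SVP throughout: electronic energies in the gas phase, with barriers from the reactant at its lowest located minimum. At B3LYP-D3(BJ)/def2-SVP this step's barrier is 53.4 kcal/mol, at B3LYP-D3(BJ)/def2-TZVP 50.8 kcal/mol: a move by -2.6 kcal/mol. That move has a median of -2.6 kcal/mol in its class (54 steps computed alike) and runs from -3.3 kcal/mol to -2.5 kcal/mol in eight of ten: this step lies inside that span. What to allow for on a next step of this class computed alike: 0.7 kcal/mol around the barrier at B3LYP-D3(BJ)/def2-SVP with the class's median added, as in eight of ten or more of these steps. For this step too the sum came within the allowance: 50.8 kcal/mol, 0.0 kcal/mol from its barrier at B3LYP-D3(BJ)/def2-TZVP; taken as it is, the barrier at B3LYP-D3(BJ)/def2-SVP misses that at B3LYP-D3(BJ)/def2-TZVP by 2.6 kcal/mol; this step is itself among the 54 steps counted.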